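For the reaction `O=[CH:2][CH3:1].CC(C)(N)[CH:7]=[CH2:4]>>O=[C:2]=[CH2:1].CC(C)(N)[CH2:7][CH3:4]`, how high is the barrier, and how long are the four bonds to the two transferred hydrogens at the transition state? The answer is wanted in the following convention. The saddle point and the energies are the RGD1 data set's: electronic energies at B3LYP-D3/TZVP in the gas phase, each side as the set optimised it, each molecule on its own. The set assigned the saddle point to this reaction with a trained classifier and reports no path followed from it at a DFT level. Bond orders (Wiberg, IAO basis) and IAO charges are ours, at B3LYP-D3(BJ)/def2-SVP on the set's geometries.

The drawn structures fix the bookkeeping. In the reactant `[CH3:1][CH:2]=O`, H2 sits on the carbonyl carbon C2 and H1 on the methyl carbon C1; in the product `[CH3:4][CH2:7]C(C)(C)N`, the former H2 sits on C7 and the former H1 on C4. Between the two pictures C2-H2 and C1-H1 break, while C7-H2 and C4-H1 form. C1-C2 rises to a double bond, giving `[CH2:1]=[C:2]=O`, and C7-C4 drops to a single bond. The reacting atoms C1, C2, H2, C7, C4 and H1 form a ring of six atoms at the transition state.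

What remains open is how the two hydrogens are shared inside that ring, and what the double transfer costs. How long is each of the four bonds? The optimised saddle point has C7-H2 at 1.27 Å and C4-H1 at 1.47 Å and C2-H2 at 1.50 Å and C1-H1 at 1.33 Å at the transition state. Are the two transfers equally advanced? On the forming bonds, C7-H2 is further along than C4-H1 at the transition state; on the breaking bonds, C2-H2 is further along than C1-H1 at the transition state. Where does the saddle point lie between the two sides? Here the four forming and breaking bonds have made 52% of their change in bond order on average at the transition state, and the saddle point is central.

How high is the barrier? The calculation gives a barrier above the separate reactants that comes to 54.9 kcal/mol. What is the energy balance of the reaction? The computed balance is a -3.6 kcal/mol reaction energy. For the back reaction there is a reverse barrier of 58.5 kcal/mol above the separate products.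

Answer: a barrier of 54.9 kcal/mol above the separate reactants at B3LYP-D3/TZVP; C7-H2 at 1.27 Å and C4-H1 at 1.47 Å and C2-H2 at 1.50 Å and C1-H1 at 1.33 Å at the transition state.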